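`C[C:6](C)=[N:4][C:5](=O)[NH:9]C`

Four atoms carry all the change: C6, N4, C5 and N9. At the saddle point they form a ring of four atoms. Let me read that off the structures.

The reactant is `C[C:6](C)=[N:4][C:5](=O)[NH:9]C`. C6 bears two methyl groups and is doubly bonded to N4. N4 is bonded to the carbonyl carbon C5. C5 holds the methylamino nitrogen N9. The product is `C[C:6](C)([N:4]=[C:5]=O)[NH:9]C`. There N9 sits on C6, and C5 keeps only N4 and its oxygen.

So the bookkeeping is this. C6-N9 forms. N9-C5 breaks. C6-N4 drops to a single bond. N4-C5 rises to a double bond. The methylamino group walks from C5 across to C6, and N4 stays between the two carbons throughout. One bond forms and one bond breaks. I commit to that and move on.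

Now the energies need a convention. Here the level is B3LYP-D3(BJ)/def2-SVP in the gas phase and the energies are given in electronic energy, unless something else is named; a barrier is counted from the minimum at the reactant end of the path. The saddle point and the minima on both sides were optimised at B3LYP-D3(BJ)/def2-SVP. The two remaining levels are single points on those same geometries.

What is open? How high is the barrier of this shift? How much does that number move when the level changes? Which way does it move?

I take the shifts ahead of the absolute values. The M06-2X level comes up as my opening case: in electronic energy in the gas phase, the change from B3LYP-D3(BJ)/def2-SVP to M06-2X/def2-TZVP//B3LYP-D3(BJ)/def2-SVP raises the barrier, counted from the minimum at the reactant end of the path, by 1.5 kcal/mol. Next the ωB97M-V level: in electronic energy in the gas phase, the change from B3LYP-D3(BJ)/def2-SVP to ωB97M-V/def2-TZVP//B3LYP-D3(BJ)/def2-SVP moves the barrier, counted from the minimum at the reactant end of the path, by 0.3 kcal/mol, which counts as about the same.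

Then the barriers themselves, in the same order of levels. The computed values are these: on the geometries optimised at B3LYP-D3(BJ)/def2-SVP, the saddle point's and those of the minima on both sides, the barrier in electronic energy above the minimum at the reactant end of the path in the gas phase comes to 45.0 kcal/mol at B3LYP-D3(BJ)/def2-SVP, 46.5 kcal/mol at M06-2X/def2-TZVP and 44.8 kcal/mol at ωB97M-V/def2-TZVP.

That leaves the two ends of the path. How does the product minimum stand against the reactant minimum? At the geometry's own level the calculation finds a reaction energy of 6.3 kcal/mol in electronic energy between the minima at the two ends of the path at B3LYP-D3(BJ)/def2-SVP in the gas phase. The next single point yields a reaction energy of 4.5 kcal/mol in electronic energy between the minima at the two ends of the path at M06-2X/def2-TZVP//B3LYP-D3(BJ)/def2-SVP in the gas phase. The remaining single point comes out as a reaction energy of 5.8 kcal/mol in electronic energy between the minima at the two ends of the path at ωB97M-V/def2-TZVP//B3LYP-D3(BJ)/def2-SVP in the gas phase.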